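The bonds that have to be made and broken are labelled in `[BH3-:1][NH3+:5].C[N:9]=[CH2:3]>>[BH2:1][NH2:5].C[NH:9][CH3:3]`. As drawn, from left to right, this step is a transfer of two hydrogens from an amine borane to an imine. On the reactant side the amine borane `[BH3-:1][NH3+:5]` is drawn with a formal negative charge on B1 and a formal positive charge on N5; H1 is one of three hydrogens on B1, and H5 is one of three on N5. The imine `[CH2:3]=[N:9]C` carries a methyl group on N9 and has a methylene end at C3. New on the product side are H5-N9 and H1-C3; gone are H5-N5 and B1-H1. The two hydrogens start on adjacent atoms, B1 and N5, and end on adjacent atoms, C3 and N9. C3-N9 drops to a single bond, and C3 becomes a second methyl group on N9. The product side holds dimethylamine `CNC` and aminoborane `[BH2:1][NH2:5]`, in which two hydrogens remain on B1 and two on N5, and neither atom bears a formal charge. The class is one in which two molecules become two others; geometries, harmonic frequencies and energies are all computed at B3LYP-D3(BJ)/def2-SVP in the gas phase; both reaction energies are taken between the separate, relaxed molecules of the two sides, the reactant side's energy being taken off the product side's. This step's reaction energy is -30.8 kcal/mol in electronic energy and -29.2 kcal/mol with zero-point energy: a correction of +1.6 kcal/mol. Zero-point energy is what vibrations hold even at absolute zero: the correction is the product side's zero-point energy less the reactant side's. Leaving the class aside and counting all 2,071 computed steps in which two molecules become two others, none larger than 23 non-hydrogen atoms, the middle one of the corrections is +1.2 kcal/mol; four in five stay between -0.2 kcal/mol and +1.8 kcal/mol; for a step whose class is not counted, that gives: electronic reaction energy plus 1.2 kcal/mol, margin 1.4 kcal/mol. A step run backwards has the opposite correction, though, so that estimate holds only for steps like those counted. Counting this class alone, 127 steps give a median correction of +1.7 kcal/mol, four in five between +1.3 kcal/mol and +2.1 kcal/mol; this step lies inside that range. To estimate the reaction energy with zero-point energy of a further step of this class, add 1.7 kcal/mol to its electronic reaction energy and allow 0.4 kcal/mol, as far as that range reaches from the median; a margin here is on the correction alone, not on the reaction energy's own accuracy. On this step the coarser rule gives -29.6 kcal/mol against -29.2 kcal/mol computed: 0.4 kcal/mol apart, inside the coarser rule's margin of 1.4 kcal/mol. The class's rule on this step: -30.8 kcal/mol plus 1.7 kcal/mol gives -29.1 kcal/mol, 0.1 kcal/mol from the computed -29.2 kcal/mol, inside the class's margin of 0.4 kcal/mol; of the two the class's rule lands nearer.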